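The ring of atoms in which the bonds change has five members at the saddle point, and the reaction as drawn names them: `C1C[N+:6]([O-:1])=[CH:3]C1.CCC[C:8]#[N:2]>>CCC[C:8]1=[N:2][C@@H:3]2CCC[N:6]2[O:1]1`. The step drawn here, read from left to right, is a 1,3-dipolar cycloaddition of a nitrone to a nitrile. The reacting atoms are O1, N6 and C3 of the nitrone and N2 and C8 of the nitrile.

The nitrone is cyclic. Its ring holds N6, C3 and three methylene carbons, and C3 is double-bonded to N6. O1 is attached to N6 by a single bond and carries the formal negative charge, while N6 carries the formal positive one. C3 bears one hydrogen and a ring methylene carbon, and N6 bears the methylene carbon at the other end of the same chain. So C3 and N6 are linked twice: by their own double bond and by that chain of three methylene carbons.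

The nitrile is an open chain. C8 carries a propyl group and is triple-bonded to N2, and N2 carries no further group.

Two new bonds lead to the product. C3-N2 forms, joining the carbon end of the nitrone to the nitrogen of the nitrile. O1-C8 forms, joining the oxygen of the nitrone to the carbon of the nitrile. A new ring closes through O1, N6, C3, N2 and C8.

No bond breaks outright in the drawing. C3-N6 drops to a single bond. N2-C8 drops from a triple to a double bond. O1-N6 is drawn single on both sides. The formal charges on O1 and N6 are gone, and the product is drawn neutral.

In the product, C3 has four single bonds: to its hydrogen, to N2, to N6 and to a ring methylene carbon. It is a stereocentre, drawn as one configuration. C8 keeps its propyl group and now has O1 on one side and its double bond to N2 on the other. N6 is bonded to O1, C3 and a methylene carbon. The old ring stays on as a saturated ring and shares the C3-N6 bond with the new one, so the product is a fused bicyclic compound.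

At B3LYP-D3(BJ)/def2-SVP in the gas phase: electronic energies, counted from the complex of the two partners; a bond's progress is the share made of its change in Wiberg bond order between the path's two ends. The step has a barrier of 20.8 kcal/mol and a reaction energy of -13.6 kcal/mol. At the saddle point C3-N2 measures 2.06 Å (bond order 0.39) and O1-C8 measures 1.85 Å (bond order 0.45). At the saddle point the two forming bonds have come 41% of their way on the mean; its class, 57 steps computed alike, has a median of 40%, with eight of ten from 36% to 42%: this step lies at the upper edge of that span, within a point of its end. Up to a reaction energy of -16.6 kcal/mol, their median, these steps make up the more downhill half, with saddle points at a median of 39%; the other half at 41%: in this class the bonds have come less far at the saddle points of the more downhill steps; this step is of the less downhill half. Three classes computed alike, in the order of their median reaction energies, each with that median and with the median of how far the bonds have come at its saddle points: 112 steps of the kind an addition of a singlet carbene to an alkyne (a cyclopropene forms): -65.7 kcal/mol, 25%; this step's own class, 57 steps: -16.6 kcal/mol, 40%; 385 steps of the kind an azide-tetrazole ring closure: +0.9 kcal/mol, 36%. On a next step of this step's class allow for 4 points to either side of the class's median: eight of ten or more of its steps lie within that; less far the more downhill that next step is. At the more reliable ωB97M-V/def2-TZVP the median reaction energy for the azide-tetrazole ring closure would be about -5 kcal/mol in place of +0.9 kcal/mol, so over half of the steps counted for it are downhill, not uphill.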